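In `[CH2:1]=[CH:6][CH2:2][O:5][c:7]1cc[c:4](C(=O)OCC)[cH:11][cH:8]1` an allyl group sits on O5, and O5 sits on the ring carbon C7. C8 is the ring carbon next to C7 and carries a hydrogen. The ethyl ester group stands on C4, opposite C7 in the six-membered ring. The allyl chain runs from the methylene carbon C2 on oxygen through C6 to the terminal methylene carbon C1. The step as drawn is `CCOC(=O)[c:4]1cc[c:7]([O:5][CH2:2][CH:6]=[CH2:1])[cH:8][cH:11]1>>CCOC(=O)[C:4]1=[CH:11][C@@H:8]([CH2:1][CH:6]=[CH2:2])[C:7](=[O:5])C=C1`. The step drawn here, read from left to right, is a Claisen-type [3,3]-sigmatropic rearrangement of an allyl vinyl or allyl aryl ether, sulfide or amine.

C8-C1 forms and O5-C2 breaks. C7-O5 rises to a double bond, C6-C1 drops to a single bond and C2-C6 rises to a double bond. In the ring, C8-C7 and C8-C11 each drop to a single bond and C11-C4 rises to a double bond. The six atoms O5, C2, C6, C1, C8 and C7 make up the ring of the transition state, and they lie roughly as in the boat form of cyclohexane. C4 and C11 stand outside this ring.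

The forecaster reasoned that the boat arrangement should raise the barrier. The forecaster judged that disrupting the aryl ring would be the main cost. The ester group on C4 was expected to nudge the barrier up a little. The forecaster reasoned that O5-C2 would change earlier than C8-C1, because that bond should be weak and the ring and the ester group should stabilise the developing phenoxide-like character. The forecaster concluded that the transition state would be central. The forecaster assumed one concerted passage with no intermediate plateau; the path should then run in one stage.

The level is B3LYP-D3(BJ)/def2-SVP in the gas phase and the energies are given in electronic energy, unless something else is named; a barrier is counted from the minimum at the reactant end of the path. Bond orders are Wiberg bond orders in the IAO basis and charges are IAO charges. Where does the transition state lie? The transition state comes at 55% of the stretch of the path in which the bonds change. The atoms to watch there are C8, C1, O5 and C2: at 55% of the stretch of the path in which the bonds change the electronic energy at B3LYP-D3(BJ)/def2-SVP in the gas phase is 37.9 kcal/mol above the minimum at the reactant end of the path, with C8-C1 at 2.27 Å (bond order 0.34), O5-C2 at 2.23 Å (0.23). How high is the climb? The calculation gives a barrier of 44.8 kcal/mol in electronic energy above the minimum at the reactant end of the path at ωB97M-V/def2-TZVP//B3LYP-D3(BJ)/def2-SVP in the gas phase. Beside it stands a barrier of 37.9 kcal/mol in electronic energy above the minimum at the reactant end of the path at B3LYP-D3(BJ)/def2-SVP in the gas phase. The blind forecast of 34.0 kcal/mol for the barrier in electronic energy above the minimum at the reactant end of the path at B3LYP-D3(BJ)/def2-SVP in the gas phase came out 3.9 kcal/mol too low. As for the place of the saddle point on the way, the blind forecast that the transition state would be central holds: the two forming and breaking bonds have made 56% of their change in bond order at the transition state, on average: by that measure (under 40% early, over 60% late) it is central; where it lies on the way, in per cent of the stretch, is another measure.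

Do C8-C1 and O5-C2 change together or one after the other? The blind forecast that O5-C2 would change before C8-C1 along the path holds: along the path C8-C1 lags behind O5-C2. O5-C2 reaches half of its change at 35% of the stretch of the path in which the bonds change, and C8-C1 reaches half of its change at 65% of that stretch. The blind forecast that the path would run in one stage holds: the path runs in one stage.

Then the atoms to look at are C1 and C8 once more, with O5 and C2 beside them: at 98% of the stretch of the path in which the bonds change the electronic energy at B3LYP-D3(BJ)/def2-SVP in the gas phase is 24.9 kcal/mol above the minimum at the reactant end of the path, with C8-C1 at 1.69 Å (bond order 0.85), O5-C2 at 2.57 Å (0.02). The point at 98% of that stretch is not the path's end: its energy stands 11.4 kcal/mol above the minimum at the product end of the path. The step has a reaction energy of 13.5 kcal/mol in electronic energy between the minima at the two ends of the path at B3LYP-D3(BJ)/def2-SVP in the gas phase.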